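On seeing `C[N:5](C)[C@H:7](O)[CH2:4][C:9](=O)O` set beside its products `[CH2:4]=[CH:7]O` and `C[N:5](C)[C:9](=O)O`, the forecaster thought of a four-centre fragmentation. The drawn structures say what must happen. N5 sits on C7, the carbon that also bears the hydroxyl group. C7 is joined to the methylene carbon C4. C4 is joined to the carboxyl carbon C9. In the step the bond N5-C9 forms, C4-C9 breaks and C7-N5 breaks, while C7-C4 rises to a double bond. The reacting atoms N5, C7, C4 and C9 form a ring of four atoms at the transition state.

The forecaster reasoned that a ring of this size would offer poor overlap, and it reasoned that the molecule would have no roomier alternative to fall back on. The barrier was therefore expected to be high. Some relief was expected from the substituents. The hydroxyl group on C7 should, in the forecaster's view, ease the departure of the nitrogen. The forecaster argued that the two oxygens on C9 should make that carbon receptive to the incoming nitrogen. Against this, the forecaster judged that a nitrogen leaving a saturated carbon without activation would keep the cost up.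

On geometry, the forecaster assumed that the nitrogen could not leave C7 unless it engaged C9 at the same time, and it reasoned that C4-C9 could not break until the nitrogen was attached. Both nitrogen contacts were thus expected to be partial bonds, with the new one expected to be slightly the shorter of the two. With making and breaking expected to run evenly, the forecaster concluded that the transition state should be central.

The discussion now turns to the optimised saddle point, which has a single imaginary frequency of 263i cm-1. For the new bond, the optimised structure has N5-C9 measuring 1.52 Å at the transition state, set against N5-C9 measuring 1.35 Å at the product end of the path. On this distance, the blind forecast of 1.95 Å for N5-C9 at the transition state came out 0.43 Å too long. The old bond to nitrogen starts with C7-N5 measuring 1.45 Å at the reactant end of the path, and the saddle point shows C7-N5 measuring 2.42 Å at the transition state. The forecast of 2.05 Å for C7-N5 came out 0.37 Å too short. The remaining breaking bond goes from C4-C9 measuring 1.51 Å at the reactant end of the path to C4-C9 measuring 1.70 Å at the transition state.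

A convention is needed for the energies: barriers are counted from the minimum at the reactant end of the path; unless something else is named they are given in electronic energy, in the gas phase, at B3LYP-D3(BJ)/def2-SVP. With larger basis sets on the same geometries, the calculation finds a 57.2 kcal/mol barrier in electronic energy above the minimum at the reactant end of the path at M06-2X/def2-TZVP//B3LYP-D3(BJ)/def2-SVP in the gas phase. A second functional yields a 55.6 kcal/mol barrier in electronic energy above the minimum at the reactant end of the path at ωB97M-V/def2-TZVP//B3LYP-D3(BJ)/def2-SVP in the gas phase. At the level of the geometry itself the climb comes out as a 52.0 kcal/mol barrier in electronic energy above the minimum at the reactant end of the path at B3LYP-D3(BJ)/def2-SVP in the gas phase. As to that height, the blind forecast of 49.0 kcal/mol for the barrier in electronic energy above the minimum at the reactant end of the path at B3LYP-D3(BJ)/def2-SVP in the gas phase came out 3.0 kcal/mol too low. The two ends of the path are separated by a -0.1 kcal/mol reaction energy in electronic energy between the minima at the two ends of the path at B3LYP-D3(BJ)/def2-SVP in the gas phase.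

What remains is how far each bond has come at the saddle point. Here bond orders are Wiberg bond orders in the IAO basis and charges are IAO charges. In these terms N5-C9 has covered 69% of the way to its product bond order at the transition state, and C7-N5 has covered 82% of the way to its product bond order. By contrast, C4-C9 has covered 29% of the way to its product bond order. On average the three forming and breaking bonds stand at 60% of their change in bond order, and the computed structure has a synchronicity of 0.74 at the transition state. Regarding the place of the saddle point on the path, the blind forecast that the transition state would be central does not hold: the transition state is late.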